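The ring of five atoms in which the bonds change comes out of this reaction, read from left to right: `Cl[C:1]#[N+:3][O-:7].CC(=O)[C:6]1=[CH:4]CCCC1>>CC(=O)[C@:6]12CCCC[C@H:4]1[O:7][N:3]=[C:1]2Cl`. The step drawn here, read from left to right, is a 1,3-dipolar cycloaddition of a nitrile oxide to an alkene. What are you looking at on the left? One molecule is a chain of chlorine, C1, N3 and O7, with C1 triple-bonded to N3, a formal positive charge on N3 and a formal negative charge on O7. The other is a cyclohexene, a six-membered carbon ring with its double bond between C6 and C4. What sits on those two alkene carbons? C6 carries an acetyl group and C4 a single hydrogen. And on the right? You find one molecule with no formal charges, in which a five-membered ring of C1, N3, O7, C4 and C6 shares the C6-C4 edge with the six-membered ring. Which bonds are new? C1-C6 forms and O7-C4 forms. Which are gone? No pair of atoms loses its connection outright: C6-C4 drops to a single bond, and C1-N3, triple on the left, is drawn double on the right. The drawing gives C6 and C4 a defined configuration in the product. At the transition state the carbonyl group on C6, which takes no part, is s-trans, its oxygen on the side of its bond to C6 away from the double bond C6-C4. Geometries, harmonic frequencies and energies are all computed at B3LYP-D3(BJ)/def2-SVP in the gas phase; throughout this class two molecules become one; a reaction energy here is the product side's energy less the reactant side's, taken between the separate, relaxed molecules of the two sides; 298.15 K, every species an ideal gas at 1 atm. This step's reaction energy: -50.0 kcal/mol in electronic energy, -30.9 kcal/mol in free energy; the correction is +19.1 kcal/mol. By itself the entropy term is +16.9 kcal/mol: of two molecules' translation and rotation only one molecule's is left in the product; the rest of the correction, +2.2 kcal/mol, is zero-point energy and thermal enthalpy. Leaving the class aside and counting all 22,021 computed steps in which two molecules become one, none larger than 28 non-hydrogen atoms, the middle one of the corrections is +18.1 kcal/mol; four in five stay between +16.1 kcal/mol and +19.7 kcal/mol; for a similar step of a class not counted here: add 18.1 kcal/mol to its electronic reaction energy; margin 2.0 kcal/mol. The margin is too narrow for some kinds of joining, though, whose correction is only about 15 kcal/mol. Narrowed to this class (1,539 counted steps) the median correction is +17.3 kcal/mol and four in five fall between +15.4 kcal/mol and +18.5 kcal/mol; this step lies over that range. The finer rule puts the reaction energy in free energy of a further step of the class at its electronic reaction energy plus 17.3 kcal/mol, margin 1.9 kcal/mol, that range's farthest reach from its median; what the margin covers is the correction's spread, not the error of a reaction energy. On this step, by the count of molecules alone, -50.0 kcal/mol plus 18.1 kcal/mol gives -31.9 kcal/mol, 1.0 kcal/mol from the computed -30.9 kcal/mol: inside the count's margin of 2.0 kcal/mol. Worked with the class's median, -50.0 kcal/mol plus 17.3 kcal/mol comes to -32.7 kcal/mol, 1.8 kcal/mol from the computed -30.9 kcal/mol, inside the class's margin of 1.9 kcal/mol; the nearer estimate is the coarser one; a step beyond the end of the class's range that lies nearer the median can still lie inside the class's margin, which is that range's longer side. On the same geometries the more reliable ωB97M-V/def2-TZVP gives this step an electronic reaction energy of -57.0 kcal/mol.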